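`CC(=O)N(C)[C:1]1=[CH:6][CH:5]=[CH:9][CH2:4][S:2]1`

The ring on the left has six atoms: S2, C1, C6, C5, C9 and C4. C1 stands next to S2, is double-bonded to C6 and carries a nitrogen that bears a methyl group and an acetyl group. The other neighbour of S2 is C4, the methylene carbon. The step as drawn is `CC(=O)N(C)[C:1]1=[CH:6][CH:5]=[CH:9][CH2:4][S:2]1>>CC(=O)N(C)[C:1](/[CH:6]=[CH:5]\[CH:9]=[CH2:4])=[S:2]`.

As drawn, from left to right, this step is a six-electron ring opening of a 2H-thiopyran, in which the bond from sulfur to the saturated ring carbon breaks, to an open-chain thiocarbonyl compound with a cis middle double bond.

What changes in the drawing? S2-C4 breaks. S2-C1 rises to a double bond, C4-C9 rises to a double bond and C5-C6 rises to a double bond. C9-C5 drops to a single bond and C6-C1 drops to a single bond.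

What should the structures lead one to expect? The forecaster reasoned that the nitrogen lone pair would delocalize into the new carbon-sulfur double bond, and that the acetyl group would blunt that donation. It reasoned that the ring opening would trade a strong single bond to sulfur for a weak pi bond. The forecaster concluded that the opening should cost energy overall. For the climb, the forecaster pictured a transition state somewhat above the midpoint of the reaction, and it reasoned that the long, soft carbon-sulfur bond should stretch with relative ease.

How high is the barrier? Unless something else is named, an energy here is an electronic energy at ωB97M-V/def2-TZVP on geometries from B3LYP-D3(BJ)/def2-SVP in the gas phase and a barrier is counted from the reactant at its lowest located minimum. The calculation gives a 33.1 kcal/mol barrier in electronic energy above the reactant at its lowest located minimum at ωB97M-V/def2-TZVP//B3LYP-D3(BJ)/def2-SVP in the gas phase. The blind forecast of 27.0 kcal/mol for the barrier in electronic energy above the reactant at its lowest located minimum at ωB97M-V/def2-TZVP//B3LYP-D3(BJ)/def2-SVP in the gas phase lies 6.1 kcal/mol under the calculated value.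

What happens when the kind of energy changes? Zero-point energy enters first, with a 32.3 kcal/mol barrier in electronic energy with zero-point energy above the reactant at its lowest located minimum at ωB97M-V/def2-TZVP//B3LYP-D3(BJ)/def2-SVP in the gas phase. The enthalpy of activation is the difference in enthalpy between the transition state and the reactant, with zero-point and thermal energy included. The saddle point then stands at a 31.9 kcal/mol barrier in enthalpy above the reactant at its lowest located minimum at ωB97M-V/def2-TZVP//B3LYP-D3(BJ)/def2-SVP in the gas phase. Free energy comes next, with a 33.3 kcal/mol barrier in free energy (harmonic, 1 atm) above the reactant at its lowest located minimum at ωB97M-V/def2-TZVP//B3LYP-D3(BJ)/def2-SVP in the gas phase. The other standard state brings a 33.3 kcal/mol barrier in free energy (harmonic, 1 M) above the reactant at its lowest located minimum at ωB97M-V/def2-TZVP//B3LYP-D3(BJ)/def2-SVP in the gas phase. The treatment of the low modes enters with a 32.9 kcal/mol barrier in free energy (low modes after Grimme, 1 atm) above the reactant at its lowest located minimum at ωB97M-V/def2-TZVP//B3LYP-D3(BJ)/def2-SVP in the gas phase. Its counterpart at the other standard state is a 32.9 kcal/mol barrier in free energy (low modes after Grimme, 1 M) above the reactant at its lowest located minimum at ωB97M-V/def2-TZVP//B3LYP-D3(BJ)/def2-SVP in the gas phase.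

From where is the climb counted? The minimum at the reactant end of the path is a starting point of its own, and from there the calculation has a 30.2 kcal/mol barrier in electronic energy above the minimum at the reactant end of the path at ωB97M-V/def2-TZVP//B3LYP-D3(BJ)/def2-SVP in the gas phase.

Where does the step lead? The opening has a reaction energy of 15.3 kcal/mol in electronic energy between the reactant and the product, each at its lowest located minimum at ωB97M-V/def2-TZVP//B3LYP-D3(BJ)/def2-SVP in the gas phase. The blind forecast of 6.0 kcal/mol for the reaction energy in electronic energy between the reactant and the product, each at its lowest located minimum at ωB97M-V/def2-TZVP//B3LYP-D3(BJ)/def2-SVP in the gas phase lies 9.3 kcal/mol under the calculated value. The path shows a reaction energy of 18.8 kcal/mol in electronic energy between the minima at the two ends of the path at ωB97M-V/def2-TZVP//B3LYP-D3(BJ)/def2-SVP in the gas phase. The geometry level has a reaction energy of 13.7 kcal/mol in electronic energy between the minima at the two ends of the path at B3LYP-D3(BJ)/def2-SVP in the gas phase.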